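Let us write the step on the board: `c1c(C(=O)c2c(F)cccc2)cc(C(=O)N[C@H:8](C(C)(C)C)C)[nH]1.c1cccc2c1C(=O)[N:1]([O:2])C2=O>>c1cc(c(F)cc1)C(c1c[nH]c(c1)C(=O)N[C:8](C)C(C)(C)C)=O.c1cccc2c1C(=O)[N:1]([OH:2])C2=O`. The first thought on seeing these structures would be that the oxyl oxygen O2 should pull H8 off C8. In kind, the step is a hydrogen atom transfer to the phthalimide N-oxyl radical. The forecaster was shown the drawings, the changing bonds, the method and what was asked, and no number. On the board, C8 carries H8, a methyl group, a tert-butyl group and the amide nitrogen.

Let us follow the forecast through. The forecaster reasoned that the radical left at C8 would be stabilised by the lone pair on the amide nitrogen. It reasoned that this help would be limited, since the carbonyl group would share that lone pair. The forecaster argued that full overlap would need a planar radical centre next to the tert-butyl group. The forecaster concluded that the carbon-hydrogen bond being broken should stay slightly stronger than the oxygen-hydrogen bond being formed. The electrophilic oxyl radical should suit the carbon next to nitrogen, but the acyl group on nitrogen and the acylpyrrole should temper that. The tert-butyl group should also limit the approach of the flat radical. The forecaster judged that loss of the stretching zero-point energy would lower the barrier somewhat. The forecaster assumed that the entropy change would be small but slightly unfavourable. For the geometry, a slightly uphill step should have a modestly late transition state. The transferring hydrogen should lie nearly central between C8 and O2. The forecaster expected H8-O2 to be the shorter of the two distances, given the smaller oxygen radius and the late character.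

Now for the calculation: values are gas-phase free energy (low modes after Grimme, 1 atm and 298 K), measured from the complex of both partners. The neural network potential OrbMol v2 gave geometries and energies. The potential was trained to match ωB97M-V/def2-TZVPD. A small network taught on like steps at the potential's target DFT level corrected the electronic energies.

The calculation puts this step at a 16.8 kcal/mol barrier. The blind forecast of 14.0 kcal/mol for the barrier was 2.8 kcal/mol too low. The step as a whole carries an 8.9 kcal/mol reaction energy, between the two end minima, the products staying together as one complex. At the oxyl group we find N1-O2 of length 1.25 Å at the start of the path, N1-O2 at 1.32 Å at the saddle and N1-O2 at 1.36 Å at the product end. The start is one located arrangement of the partners, in one conformer, which need not be the lowest.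

Now we turn to H8 itself. On the carbon side we read C8-H8 at 1.09 Å at the path's start and C8-H8 at 1.28 Å in the transition structure. The guess of 1.30 Å for C8-H8 lay 0.02 Å too long. The oxygen side gives an H8-O2 separation of 0.98 Å at the end of the path and H8-O2 at 1.28 Å at the transition state. The forecast of 1.22 Å for H8-O2 turned out 0.06 Å too short. The thermal terms come from the potential without the correction.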